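`CO[c:9]1[cH:3][cH:2]oc(=O)[cH:4]1.C[C:6]#[C:7]Br`

Which bonds have to be made and which broken on the way from left to right, and where do C4-C7 and C2-C6 belong? Read the reaction as drawn: `CO[c:9]1[cH:3][cH:2]oc(=O)[cH:4]1.C[C:6]#[C:7]Br>>CO[C:9]1=[CH:3][C@@H:2]2OC(=O)[C@H:4]1[C:7](Br)=[C:6]2C`. The step drawn here, read from left to right, is a Diels-Alder reaction of a 2-pyrone with an alkyne.

Start with the left-hand molecule, `CO[c:9]1[cH:3][cH:2]oc(=O)[cH:4]1`. It is a six-membered ring of five carbons and one oxygen. Walk round it from that ring oxygen: C2, C3, C9, C4, then the carbonyl carbon of the ester group, which is bonded back to the oxygen. C2, C3 and C4 carry one hydrogen each, and C9 carries the methoxy group. You can see that C2 is the ring carbon bonded to the ring oxygen, and C4 the ring carbon bonded to the carbonyl carbon.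

The second molecule is `C[C:6]#[C:7]Br`. Its triple bond joins C6 and C7. C6 carries a methyl group, C7 carries a bromine atom, and neither carries hydrogen.

What has to be made? Two new carbon-carbon bonds: C4-C7 forms, and C2-C6 forms. The bromine-bearing carbon is thus the partner of the ring carbon beside the carbonyl carbon, and the methyl-bearing carbon the partner of the ring carbon beside the ring oxygen.

And what has to be broken? As drawn, no bond breaks outright; the other changes are changes of order. In the pyrone, C4-C9 and C3-C2 are double bonds and C9-C3 is a single bond. C4-C9 drops to a single bond, C3-C2 drops to a single bond, and C9-C3 rises to a double bond. C7-C6 drops from a triple bond to a double bond.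

What is new in `CO[C:9]1=[CH:3][C@@H:2]2OC(=O)[C@H:4]1[C:7](Br)=[C:6]2C`? A ring of six carbons, C2, C3, C9, C4, C7 and C6, with the ring oxygen and the carbonyl carbon now standing as a two-atom ester bridge between C2 and C4. C2 now bears a hydrogen, the ring oxygen, C3 and C6; C4 bears a hydrogen, the carbonyl carbon, C9 and C7.

Counted from the separated molecules; in this class two molecules meet at the saddle point; all at B3LYP-D3(BJ)/def2-SVP, geometries and harmonic frequencies too, as ideal gases at 298.15 K and 1 atm each. A Gibbs free energy of activation adds to the electronic barrier the changes in zero-point energy, thermal enthalpy and, times minus the temperature, entropy. The barrier goes from 23.2 kcal/mol in electronic energy to 36.0 kcal/mol in free energy: by +12.8 kcal/mol. Two molecules become one unit at the saddle point, so free motion turns into vibration: the entropy term alone comes to +12.4 kcal/mol. 157 reactions counted for the class: a median correction of +13.5 kcal/mol, four in five between +12.4 kcal/mol and +14.8 kcal/mol; here it lies inside that range. Among these reactions a correction of +13.5 kcal/mol brought the electronic barrier to the one in free energy, within a margin of 1.3 kcal/mol, in at least four cases in five. Here: 36.7 kcal/mol by the sum, 36.0 kcal/mol by the calculation: 0.7 kcal/mol apart, inside the margin.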